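`F[C:5]([CH:2]=[CH2:3])=[CH2:1].Clc1ccccc1[CH:9]=[O:4]`

What else changes from member to member along with the barrier when the group on C9 is swapped?

Let us start with that one position. C9 is the carbonyl carbon of the partner that meets the diene, and four groups are tried on it: 2-chlorophenyl, 3-cyanophenyl, difluoromethyl and acetoxymethyl. The diene stays the same throughout: `F[C:5]([CH:2]=[CH2:3])=[CH2:1]`, with fluorine on C5.

Here is one member as drawn, the 2-chlorophenyl case: `F[C:5]([CH:2]=[CH2:3])=[CH2:1].Clc1ccccc1[CH:9]=[O:4]>>F[C:5]1=[CH:2][CH2:3][O:4][C@@H:9](c2ccccc2Cl)[CH2:1]1`. Read it from left to right. C1, one terminal carbon of the diene, bonds to C9, and C3, the other terminal carbon, bonds to the carbonyl oxygen O4. The same two bonds form in all four members, C1-C9 and C3-O4, and the reacting atoms make a ring of six atoms: C1, C5, C2, C3, O4 and C9. Inside that ring, C5-C2 rises to a double bond. C1-C5 drops to a single bond, C2-C3 drops to a single bond and C9-O4 drops to a single bond. The product of this member is `FC1=CCO[C@@H](c2ccccc2Cl)C1`.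

What differs sits directly on C9, the atom that takes up the new bond from C1 and also holds O4. As drawn, the partners fall into two groups. In `[O:4]=[CH:9]c1ccccc1Cl` and `N#Cc1cccc([CH:9]=[O:4])c1` a benzene ring is joined to C9. The 2-chlorophenyl group has its chlorine on the ring carbon next to the junction, and the 3-cyanophenyl group has its cyano group on the ring carbon beyond that one. In `[O:4]=[CH:9]C(F)F` and `CC(=O)OC[CH:9]=[O:4]` a saturated carbon is joined to C9, bearing two fluorines in the difluoromethyl member and an ester oxygen in the acetoxymethyl member.

How high are the barriers? One convention covers the energies here: unless something else is named, barriers are counted from the separated molecules and given in electronic energy, in the gas phase, at ωB97M-V/def2-TZVP//B3LYP-D3(BJ)/def2-SVP. Take the two members with a benzene ring on C9: the barrier in electronic energy above the separated molecules at ωB97M-V/def2-TZVP//B3LYP-D3(BJ)/def2-SVP in the gas phase for the 2-chlorophenyl member, 21.6 kcal/mol, is lower than that for the 3-cyanophenyl member, 22.8 kcal/mol. Turning to the saturated groups, the lowest barrier in electronic energy above the separated molecules at ωB97M-V/def2-TZVP//B3LYP-D3(BJ)/def2-SVP in the gas phase in the series is 18.6 kcal/mol, for the difluoromethyl member. That leaves one member, and the calculation gives it a 22.6 kcal/mol barrier in electronic energy above the separated molecules at ωB97M-V/def2-TZVP//B3LYP-D3(BJ)/def2-SVP in the gas phase for the acetoxymethyl member. Across the four there is a range of 4.2 kcal/mol between the lowest and the highest value of the barrier in electronic energy above the separated molecules at ωB97M-V/def2-TZVP//B3LYP-D3(BJ)/def2-SVP in the gas phase in the series.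

Now we can take other quantities one at a time, beginning with geometry. How long is C3-O4 at the transition state? Among the optimised structures, in rising order of the length of C3-O4 at the transition state: the 2-chlorophenyl member, 1.97 Å, and the 3-cyanophenyl member, 1.98 Å, about the same; the acetoxymethyl member, 2.06 Å; the difluoromethyl member, 2.12 Å. The other new bond has to be read member by member. The two members with a benzene ring show C1-C9 measuring 2.07 Å at the transition state of the 2-chlorophenyl member and C1-C9 measuring 2.06 Å at the transition state of the 3-cyanophenyl member. The two with a saturated group show C1-C9 measuring 2.01 Å at the transition state of the difluoromethyl member and C1-C9 measuring 2.03 Å at the transition state of the acetoxymethyl member.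

Next come bonding measures, and a word on terms: by bond order is meant the Wiberg bond order in the IAO basis, by charge the IAO charge, at B3LYP-D3(BJ)/def2-SVP. How evenly do the two bonds change? In rising order of the synchronicity at the transition state: the difluoromethyl member, 0.78; the acetoxymethyl member, 0.84; the 3-cyanophenyl member, 0.92, and the 2-chlorophenyl member, 0.93, about the same. How far have they come? On average the two forming bonds stand at 44% of their change in bond order at the transition state of the 2-chlorophenyl member, and on average the two forming bonds stand at 44% of their change in bond order at the transition state of the 3-cyanophenyl member. Among the saturated groups, on average the two forming bonds stand at 39% of their change in bond order at the transition state of the difluoromethyl member, and on average the two forming bonds stand at 41% of their change in bond order at the transition state of the acetoxymethyl member. Which new bond has come further in the difluoromethyl member? C1-C9 is further along than C3-O4 at the transition state of the difluoromethyl member. Where does each saddle point stand on its path? The transition state of the difluoromethyl member is early, and the transition state of the acetoxymethyl member is central. For the benzene ring pair, the transition state of the 2-chlorophenyl member is central, and the transition state of the 3-cyanophenyl member is central.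

Last come the two ends of each reaction. In the calculation, in rising order of the reaction energy in electronic energy between the separate, relaxed molecules of the two sides at ωB97M-V/def2-TZVP//B3LYP-D3(BJ)/def2-SVP in the gas phase: the difluoromethyl member, -33.5 kcal/mol; the acetoxymethyl member, -27.7 kcal/mol; the 2-chlorophenyl member, -26.5 kcal/mol; the 3-cyanophenyl member, -25.1 kcal/mol. Does the reaction energy go along with the barrier here?

Among the four members, in every pair that differs in both, except that of the 2-chlorophenyl and acetoxymethyl members, the lower barrier in electronic energy above the separated molecules at ωB97M-V/def2-TZVP//B3LYP-D3(BJ)/def2-SVP in the gas phase goes with the lower reaction energy between the separate, relaxed molecules of the two sides.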